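The phenoxy member: `c1ccc(OC[CH2:7][N+:5]#[C-:3])cc1>>c1ccc(OC[CH2:7][C:3]#[N:5])cc1`

The dimethoxymethyl member: `COC(C[CH2:7][N+:5]#[C-:3])OC>>COC(C[CH2:7][C:3]#[N:5])OC`

As drawn, from left to right, either reaction is a rearrangement of an isocyanide to a nitrile.

One group is swapped between the two structures: the phenoxy member has a phenoxy group where the dimethoxymethyl member has a dimethoxymethyl group, and everything else in the drawing is identical. Each reactant is an open chain of two methylene carbons with an isocyano group at one end. In the phenoxy member the swapped group joins that chain through its oxygen, which links to a benzene ring. In the dimethoxymethyl member it joins through its central carbon, which carries two methoxy groups and one hydrogen.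

The reacting atoms are the same in both: C7, the methylene carbon bound to the isocyano nitrogen, plus N5 and C3 of the isocyano group, drawn with a formal plus on N5 and a formal minus on C3. C7-C3 forms and C7-N5 breaks; N5 and C3 stay bonded to each other, drawn as a triple bond on both sides. The swapped group touches none of these atoms: it sits on the other methylene carbon, the neighbour of C7, so one carbon stands between it and C7. The products are the matching nitriles, with C3 as the cyano carbon and N5 as the cyano nitrogen, both formally uncharged.

Both levels are asked on one set of geometries, optimised at B3LYP-D3(BJ)/def2-SVP; which barrier is the lower is said only for gaps over 1.0 kcal/mol; all barriers here are electronic energies in the gas phase; the two barriers have one kind of zero: the reactant at its lowest located minimum. At B3LYP/def2-SVP, the phenoxy member has a barrier of 44.8 kcal/mol and the dimethoxymethyl member one of 43.3 kcal/mol, a gap of 1.5 kcal/mol with the dimethoxymethyl member as the lower. At B3LYP-D3(BJ)/def2-SVP one finds a barrier of 43.9 kcal/mol for the phenoxy member and of 43.1 kcal/mol for the dimethoxymethyl member; with 0.8 kcal/mol between the two, the barriers are too close to call. The phenoxy member's barrier moves by -0.9 kcal/mol from B3LYP/def2-SVP to B3LYP-D3(BJ)/def2-SVP, the dimethoxymethyl member's by -0.2 kcal/mol: the gap (the dimethoxymethyl member's barrier less the phenoxy member's) goes from -1.5 kcal/mol to -0.8 kcal/mol and so moves by 0.7 kcal/mol. Among 134 counted pairs that 132 reactions of the class form, barriers move by 0.3 kcal/mol in the median, gaps by 0.1 kcal/mol, each taken without its sign; in eight of ten pairs the gap moves by 0.3 kcal/mol at most; counted over the 13 pairs whose gap is called at B3LYP/def2-SVP: the same order at B3LYP-D3(BJ)/def2-SVP in 11, the other order in none, too close to call in 2; this pair is one of those counted. When a further pair of the class is taken up, the gap at B3LYP-D3(BJ)/def2-SVP is estimated as the gap at B3LYP/def2-SVP, plus or minus 0.3 kcal/mol in eight cases of ten; a single barrier is another matter: its median move, 0.3 kcal/mol, is at least twice the gap's, 0.1 kcal/mol; these numbers leave aside how near either level comes to the truth. For this pair the gap's move is 0.7 kcal/mol: beyond the 0.3 kcal/mol of eight in ten; and the order that is called at B3LYP/def2-SVP cannot be called at B3LYP-D3(BJ)/def2-SVP.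

How often such an estimate holds was counted on some computed cases of the class; for further cases it may hold less often.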